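A: The problem as set. Take `[H]/[N:6]=[CH:9]/[C:8](C)(C)[C:4](C)(N)[OH:1]>>C[C:8](C)=[CH:9][NH2:6].C[C:4](N)=[O:1]`, in which the reactant `[H]/N=C/C(C)(C)C(C)(N)O` gives `CC(C)=CN` and `CC(N)=O`. How high is the barrier, and where does the transition state stand between the two sides? The energies are electronic energies at B3LYP-D3/TZVP in the gas phase, each side as the set optimised it, each molecule on its own: the energies and the saddle point come from the RGD1 data set, which assigned the saddle point to this reaction with a trained classifier and reports no path followed from it at a DFT level. Ours are the bond orders (Wiberg, IAO basis) and the IAO charges, at B3LYP-D3(BJ)/def2-SVP on the set's geometries.

B: Read the structures for me.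

A: H1 sits on O1 in the reactant and on N6 in the product. N6-H1 forms, O1-H1 breaks, and C4-C8 breaks. O1, H1, N6, C9, C8 and C4 close a ring of six atoms at the transition state.

B: What would one expect for the height?

A: The forecaster reasoned that the amino group on C4 should feed the emerging carbonyl group and make the amide a good leaving fragment. It reasoned that the imine nitrogen should take the proton readily. It also thought that a bond between two fully substituted carbons should be weak, and that the methyl groups on C8 should help the new double bond. Against this, the forecaster thought that the reactant might need some reorganisation.

B: And the geometry?

A: The forecaster expected H1 to stand near the middle between O1 and N6 or somewhat beyond. It expected C4-C8 to be only moderately stretched.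

B: Now the energies.

A: The calculation finds a barrier of 24.9 kcal/mol above the reactant. The blind forecast of 23.0 kcal/mol for the barrier was 1.9 kcal/mol too low, which counts as a hit. The two sides differ by a -7.8 kcal/mol reaction energy. For the way back there is a reverse barrier of 32.7 kcal/mol above the separate products.

B: Where are the atoms at the saddle point?

A: The optimised structure has N6-H1 at 1.15 Å and O1-H1 at 1.38 Å and C4-C8 at 1.96 Å at the transition state. On the oxygen side of the proton, the forecast of 1.30 Å for O1-H1 was 0.08 Å too short, which counts as a hit. As for the carbon-carbon bond: the forecast of 1.95 Å for C4-C8 was 0.01 Å too short, which counts as a hit.

B: How far has each bond changed?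

A: By bond order, N6-H1 has made 61% of its change in bond order, and O1-H1 has made 62% of its change in bond order. For the carbon skeleton, C4-C8 has made 42% of its change in bond order. On average the three forming and breaking bonds stand at 55% of their change in bond order, and the saddle point is central.

Answer: a barrier of 24.9 kcal/mol above the reactant at B3LYP-D3/TZVP; a central transition state.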